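Question: for the rearrangement `C[Si](C)(C)C[C@H:7]([CH:5]=[CH2:1])[O:4][C:3]#[N:8]>>C[Si](C)(C)C/[CH:7]=[CH:5]\[CH2:1][N:8]=[C:3]=[O:4]`, what does "the barrier" amount to once the kind of energy, the level of theory and the medium are each named?

The reacting atoms C1, C5, C7, O4, C3 and N8 form a ring of six atoms at the transition state. In the reactant `[CH2:1]=[CH:5][C@@H:7](C[Si](C)(C)C)[O:4][C:3]#[N:8]` the cyanate group hangs on C7 through O4, and C7 also bears the vinyl group C5-C1. N8-C1 forms and O4-C7 breaks. C7-C5 and C3-O4 rise to double bonds, C3-N8 drops from a triple to a double bond and C5-C1 drops to a single bond, which gives the product `C[Si](C)(C)C/C=C\CN=C=O`. How high is the saddle point of this ring, and how does the number depend on what is counted?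

As a convention, what follows is electronic energy at ωB97M-V/def2-TZVP on geometries from B3LYP-D3(BJ)/def2-SVP in the gas phase wherever nothing else is named, with each barrier counted from the reactant at its lowest located minimum. The calculation finds a barrier of 16.8 kcal/mol in electronic energy above the reactant at its lowest located minimum at ωB97M-V/def2-TZVP//B3LYP-D3(BJ)/def2-SVP in the gas phase.

Now the kind of energy. Vibrations in their ground state enter, and the result is a barrier of 16.1 kcal/mol in electronic energy with zero-point energy above the reactant at its lowest located minimum at ωB97M-V/def2-TZVP//B3LYP-D3(BJ)/def2-SVP in the gas phase. The enthalpy of activation is the difference in heat content between the transition state and the reactant, made up of the electronic energy, the zero-point energy and the thermal terms. For this ring it comes out as a barrier of 15.7 kcal/mol in enthalpy above the reactant at its lowest located minimum at ωB97M-V/def2-TZVP//B3LYP-D3(BJ)/def2-SVP in the gas phase. At the geometry's own level, going from electronic energy to enthalpy at B3LYP-D3(BJ)/def2-SVP in the gas phase lowers the barrier, counted from the reactant at its lowest located minimum, by 1.1 kcal/mol. The next kind is a barrier of 17.0 kcal/mol in free energy (harmonic, 1 atm) above the reactant at its lowest located minimum at ωB97M-V/def2-TZVP//B3LYP-D3(BJ)/def2-SVP in the gas phase. With the low modes treated differently, the same saddle point has a barrier of 16.6 kcal/mol in free energy (low modes after Grimme, 1 atm) above the reactant at its lowest located minimum at ωB97M-V/def2-TZVP//B3LYP-D3(BJ)/def2-SVP in the gas phase. Changing the standard state leaves a barrier of 17.0 kcal/mol in free energy (harmonic, 1 M) above the reactant at its lowest located minimum at ωB97M-V/def2-TZVP//B3LYP-D3(BJ)/def2-SVP in the gas phase.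

Now the level of theory. Keeping the structures of the saddle point and of the minima on both sides as B3LYP-D3(BJ)/def2-SVP gave them, the barrier in electronic energy above the reactant at its lowest located minimum in the gas phase is 11.9 kcal/mol at B3LYP-D3(BJ)/def2-SVP, 10.5 kcal/mol at B3LYP-D3(BJ)/6-31G(d), 15.1 kcal/mol at PBE0-D3(BJ)/def2-SVP, 12.7 kcal/mol at PBE0-D3(BJ)/def2-TZVP and 16.8 kcal/mol at ωB97M-V/def2-TZVP. Taken one by one, set against B3LYP-D3(BJ)/def2-SVP, B3LYP-D3(BJ)/6-31G(d)//B3LYP-D3(BJ)/def2-SVP lowers the barrier, counted from the reactant at its lowest located minimum, by 1.4 kcal/mol, both in electronic energy in the gas phase. With another functional, set against B3LYP-D3(BJ)/def2-SVP, PBE0-D3(BJ)/def2-SVP//B3LYP-D3(BJ)/def2-SVP raises the barrier, counted from the reactant at its lowest located minimum, by 3.1 kcal/mol, both in electronic energy in the gas phase. With that functional in another basis, set against B3LYP-D3(BJ)/def2-SVP, PBE0-D3(BJ)/def2-TZVP//B3LYP-D3(BJ)/def2-SVP moves the barrier, counted from the reactant at its lowest located minimum, by 0.8 kcal/mol, which counts as about the same, both in electronic energy in the gas phase.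

What does a surrounding medium do to the number? For toluene, going from the gas phase to a conductor-like polarizable continuum model of toluene at B3LYP-D3(BJ)/def2-SVP, in electronic energy, lowers the barrier, counted from the reactant at its lowest located minimum, by 1.8 kcal/mol, and going from the gas phase to the SMD (solvation model based on density) continuum model of toluene at B3LYP-D3(BJ)/def2-SVP, in electronic energy, lowers the barrier, counted from the reactant at its lowest located minimum, by 2.7 kcal/mol. For acetonitrile, going from the gas phase to a conductor-like polarizable continuum model of acetonitrile at B3LYP-D3(BJ)/def2-SVP, in electronic energy, lowers the barrier, counted from the reactant at its lowest located minimum, by 3.5 kcal/mol, and going from the gas phase to the SMD (solvation model based on density) continuum model of acetonitrile at B3LYP-D3(BJ)/def2-SVP, in electronic energy, lowers the barrier, counted from the reactant at its lowest located minimum, by 4.5 kcal/mol.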